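Two small molecules meet here, and each carries a ring right beside a reacting atom. In the azide `Clc1cccc([N:8]=[N+:1]=[N-:3])c1`, N8 bears a benzene ring, and a chlorine sits meta to N8 on that ring. The azide chain runs from N8 through N1 to N3, and it is drawn with a positive charge on N1 and a negative charge on N3. N3 is the terminal nitrogen and carries no group at all. In the alkyne `c1coc([C:2]#[CH:4])n1`, C2 bears an oxazole ring, attached through the ring carbon that stands between the ring oxygen and the ring nitrogen. C4, the other end of the triple bond, carries one hydrogen.

The reaction as drawn is `Clc1cccc([N:8]=[N+:1]=[N-:3])c1.c1coc([C:2]#[CH:4])n1>>Clc1cccc(-[n:8]2[n:1][n:3][cH:4][c:2]2-c2ncco2)c1`.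

The step drawn here, read from left to right, is a 1,3-dipolar cycloaddition of an azide to an alkyne.

The two bonds that form are N8-C2 and N3-C4. The product `Clc1cccc(-[n:8]2[n:1][n:3][cH:4][c:2]2-c2ncco2)c1` holds a five-membered triazole ring. In that ring N8 and C2 are neighbours, so the chlorophenyl group and the oxazole group end up on adjacent ring atoms. N1 stays bonded to N8 and to N3, and C4 keeps its hydrogen and is bonded to N3 and to C2.

Now to the path itself. Energies are given in electronic energy at B3LYP-D3(BJ)/def2-SVP in the gas phase and a barrier is counted from the complex of the two partners, unless something else is named. Charges are IAO charges and bond orders are Wiberg bond orders in the IAO basis.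

How long are N8-C2 and N3-C4 on the climb, and where does the energy stand there? 25% into the stretch of the path in which the bonds change, the electronic energy at B3LYP-D3(BJ)/def2-SVP in the gas phase stands at 20.7 kcal/mol above the complex of the two partners; N8-C2 is 2.32 Å long (bond order 0.19), N3-C4 is 2.11 Å long (0.31).

Where does the transition state lie? The transition state is reached at 28% of the stretch of the path in which the bonds change. The climb up to it comes out in the calculation as a barrier of 20.8 kcal/mol above the complex of the two partners, in electronic energy at B3LYP-D3(BJ)/def2-SVP in the gas phase. Beside it stands a barrier of 24.8 kcal/mol above the complex of the two partners, in electronic energy at ωB97M-V/def2-TZVP//B3LYP-D3(BJ)/def2-SVP in the gas phase.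

How far have the bond changes come at the transition state? Judged by how far the bond changes have come at the transition state, 22% on average (under 40% early, over 60% late), the transition state is early; the per cent of the stretch says where it lies on the way, which is another measure. The path has a single stage.

Past the barrier, how long are N8-C2 and N3-C4, and what bond orders do they carry? 97% into the stretch of the path in which the bonds change, the electronic energy at B3LYP-D3(BJ)/def2-SVP in the gas phase stands at 45.7 kcal/mol below the complex of the two partners; N8-C2 is 1.48 Å long (bond order 1.11), N3-C4 is 1.38 Å long (1.30). The point at 97% of that stretch is not the path's end: its energy stands 17.4 kcal/mol above the minimum at the product end of the path. The calculation gives a -63.1 kcal/mol reaction energy between the minima at the two ends of the path, in electronic energy at B3LYP-D3(BJ)/def2-SVP in the gas phase.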